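Read from the drawn step `C[S@+:2]([CH2-:9])[CH2:7][CH2:6]c1ccc(Cl)cc1>>C[S:2][CH3:9].Clc1ccc([CH:6]=[CH2:7])cc1`, the sulfur S2 of the reactant carries a formal positive charge and three carbon groups: a methyl group, the methylene C9 with a formal negative charge, and the methylene C7 of a two-carbon chain. This reactant is a sulfonium ylide, and S2 is drawn with a defined configuration. Next to C7 stands C6, which bears H6 and a phenyl ring with chlorine para to the chain. As drawn, from left to right, this step is an alpha',beta elimination of a free sulfonium ylide over five centres, the ylide carbon taking the beta hydrogen, giving an alkene and a sulfide. The right side holds two neutral molecules. One is dimethyl sulfide, in which S2 is bonded to the methyl group of the reactant and to C9, now a methyl carbon with the former H6 as its third hydrogen. The other is para-chlorostyrene, whose vinyl group is made of C6, bearing the chlorophenyl ring, and the terminal methylene C7. On the product side the bond H6-C9 is new. H6-C6 and C7-S2 are gone. C6-C7 rises to a double bond. The formal charges on S2 and C9 are absent from both products. The energies are electronic, in the gas phase; one set of geometries, optimised at B3LYP-D3(BJ)/def2-SVP, serves both levels; each reaction energy is taken between the separate, relaxed molecules of the two sides. For this step the calculation gives a reaction energy of -39.8 kcal/mol at B3LYP/def2-SVP and of -33.9 kcal/mol at B3LYP-D3(BJ)/def2-SVP, a shift of +5.9 kcal/mol. In this class, with 50 steps counted, the shift has its median at +7.3 kcal/mol; +5.0 kcal/mol to +9.6 kcal/mol holds eight of ten; among those counted, this step lies inside that span. For a further step in this class, the estimate of the reaction energy at B3LYP-D3(BJ)/def2-SVP is the value at B3LYP/def2-SVP plus 7.3 kcal/mol, allowing 2.3 kcal/mol, that span's farthest reach from its median; the margin is on the shift between the two levels alone, not on how accurate either level is. Applied to this step, the rule turns -39.8 kcal/mol into -32.5 kcal/mol (plus 7.3 kcal/mol), against -33.9 kcal/mol at B3LYP-D3(BJ)/def2-SVP; the difference, 1.4 kcal/mol, is inside the margin.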